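`COC(=O)c1ccc([C:2]2=[C:5](C)[CH2:9]O[CH2:6]2)cc1`

An aryl ring on C2, a methyl group on C5, and a ring oxygen joined to the two methylene carbons C6 and C9: all of that can be read off the left side of `COC(=O)c1ccc([C:2]2=[C:5](C)[CH2:9]O[CH2:6]2)cc1>>COC(=O)c1ccc(-[c:2]2[c:5](C)[cH:9]o[cH:6]2)cc1.[H][H]`.

As drawn, from left to right, this step is a loss of dihydrogen from a five-membered ring (a 1,4-elimination across the ring).

Note to self, start with the ring. The reactant is a dihydrofuran: five ring members, four carbons and one oxygen, with its one double bond between C2 and C5. The aryl ring on C2 is a benzene ring with a methyl ester para to its bond to C2. The ester group and the six aryl carbons carry no reacting label, and the methyl group on C5 keeps its three hydrogens on both sides of the arrow.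

Neither C2 nor C5 bears a hydrogen, so the hydrogens that leave have to come from the methylene carbons. C9 and C6 each bear two, and one on each leaves: call them H9 on C9, H6 on C6. C9 is bonded to C5 and to the ring oxygen; C6 is bonded to C2 and to the ring oxygen. These two carbons are not neighbours: one path between them runs through the oxygen, the other through C5 and C2.

H9-C9 breaks and C6-H6 breaks. H9-H6 forms, and that pair leaves as free dihydrogen, `[H][H]`. Inside the ring, C9-C5 rises to a double bond, C2-C6 rises to a double bond, and C5-C2 drops to a single bond. Both carbon-oxygen bonds of the ring stay in place as drawn.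

The new molecule, `COC(=O)c1ccc(-[c:2]2[cH:6]o[cH:9][c:5]2C)cc1`, is a furan: C9 and C6 now bear one hydrogen each, C2 the aryl ring, C5 the methyl group.

Counted from the reactant at its lowest located minimum: electronic energies, gas phase, geometries from B3LYP-D3(BJ)/def2-SVP throughout.

Between B3LYP-D3(BJ)/def2-SVP and ωB97M-V/def2-TZVP this step's barrier moves by +2.9 kcal/mol: from 51.1 kcal/mol to 54.0 kcal/mol.

Among the 149 steps of its class computed alike the median move is +2.8 kcal/mol; between +2.2 kcal/mol and +3.6 kcal/mol lie eight of ten: this step lies inside that span.

For a next step of this class computed alike: add the class's median to the barrier at B3LYP-D3(BJ)/def2-SVP and allow for 0.8 kcal/mol: so near the sum came to the barrier at ωB97M-V/def2-TZVP in eight of ten or more of these steps.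

On this step itself 51.1 kcal/mol with the median added gives 53.9 kcal/mol, 0.1 kcal/mol from the 54.0 kcal/mol at ωB97M-V/def2-TZVP: within that allowance.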